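The forecaster could see the structures, the bonds that change, the level, the medium and the question, but it could see no number of the calculation. The step as drawn is `c1cncc([C:2]2=[CH:6][C@@H:4]([SiH3:3])[CH:8]=[CH:7]2)c1>>c1cncc([C:2]2=[CH:7][C@H:8]([SiH3:3])[CH:4]=[CH:6]2)c1`. As drawn, from left to right, this step is a [1,5]-sigmatropic shift of a silyl group around a cyclopentadiene ring. The five-membered ring holds C2, C6, C4, C8 and C7 in that sequence, and the pyridyl group stays on C2 throughout. In the reactant the silyl group stands on C4, the one saturated ring carbon, which is joined to C6 and C8. Every other ring atom belongs to a double bond, and these two double bonds are C2-C6 and C8-C7. C4 and C8 are neighbours in the ring, and C2 lies opposite them. Si3-C8 forms and Si3-C4 breaks. C4-C6 and C7-C2 each rise to a double bond, while C8-C7 and C2-C6 each drop to a single bond. The product therefore has the silyl group on C8 and the same ring skeleton.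

The forecaster reasoned that silicon should be a good migrating group, since its large, diffuse valence orbitals would overlap well with both ring carbons at long distance. It expected the pyridyl group to help or hinder little, since that group would be remote from the migrating silicon. The forecaster judged that the entropy term should be small, since the step would be unimolecular and the ring already preorganized. The forecaster guessed a figure for the barrier in free energy from these points. The forecaster pictured silicon bridging C4 and C8 with a partial bond to each. It reasoned that both distances should be stretched beyond a normal silicon-carbon single bond, and it guessed one value for the pair. The forecaster reasoned that reactant and product would differ in labelling alone, so the transition state should be central. The distance to C4 and the distance to C8 should then be equal.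

The calculation locates the saddle point of this shift, with a single imaginary frequency of 370i cm-1. Of the stretching of the two forming and breaking bonds in the imaginary mode, Si3-C8 makes up 50%, and of the stretching of the two forming and breaking bonds in the imaginary mode, Si3-C4 makes up 50%. The path opens with Si3-C4 at 1.92 Å at the reactant end of the path. The saddle point has Si3-C4 at 2.16 Å at the transition state. The forecast of 2.35 Å for Si3-C4 is 0.19 Å longer than the calculated value. On the side of the incoming carbon, the optimised structure holds Si3-C8 at 2.16 Å; the forecast of 2.35 Å for Si3-C8 is 0.19 Å longer than the calculated value. The path closes with Si3-C8 at 1.92 Å at the product end of the path.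

The next question concerns the bonding at the saddle point, and here bond orders are Wiberg bond orders in the IAO basis and charges are IAO charges, at B3LYP-D3(BJ)/def2-SVP. The two contacts to silicon show an Si3-C4 bond order of 0.42 at the transition state and an Si3-C8 bond order of 0.42. Within the ring, the computed structure has a C4-C6 bond order of 1.35 beside a C8-C7 bond order of 1.35. The other pair of ring bonds shows a C7-C2 bond order of 1.39 beside a C2-C6 bond order of 1.39. The two forming and breaking bonds have made 50% of their change in bond order on average, and the pair has a synchronicity of 1.00 at the transition state. The blind forecast that the transition state would be central holds: the saddle point is central. Along the path the bonds change in one stage.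

The charges are best read atom by atom, from the reactant to the saddle point. Silicon carries a charge of 0.65 e on Si3 at the reactant end of the path and then a charge of 0.68 e on Si3 at the transition state. The ring carbon that starts with the silyl group has a charge of -0.35 e on C4 at the reactant end of the path and then a charge of -0.24 e on C4 at the transition state. Its neighbour on the receiving side has a charge of -0.15 e on C8 at the reactant end of the path and then a charge of -0.24 e on C8 at the transition state.

What remains is the energy of the step. Barriers are counted from the minimum at the reactant end of the path; unless something else is named they are given in free energy (harmonic, 1 atm), in the gas phase, at ωB97M-V/def2-TZVP//B3LYP-D3(BJ)/def2-SVP. For the overall shift, the calculation finds a reaction energy of -0.1 kcal/mol in free energy (harmonic, 1 atm) between the minima at the two ends of the path at ωB97M-V/def2-TZVP//B3LYP-D3(BJ)/def2-SVP in the gas phase. Two continuum models then bear on the climb. Going from the gas phase to the SMD (solvation model based on density) continuum model of acetonitrile at B3LYP-D3(BJ)/def2-SVP, in electronic energy, moves the barrier, counted from the reactant at its lowest located minimum, by 0.3 kcal/mol, which counts as about the same. Going from the gas phase to the SMD (solvation model based on density) continuum model of toluene at B3LYP-D3(BJ)/def2-SVP, in electronic energy, moves the barrier, counted from the reactant at its lowest located minimum, by 0.1 kcal/mol, which counts as about the same. The height of the barrier itself comes from five functionals applied to the same structures. With the saddle point and the minima on both sides kept as optimised at B3LYP-D3(BJ)/def2-SVP, the barrier in free energy (harmonic, 1 atm) above the minimum at the reactant end of the path in the gas phase comes to 14.6 kcal/mol at B3LYP-D3(BJ)/def2-SVP, 12.7 kcal/mol at M06-2X/6-311+G(d,p), 12.1 kcal/mol at PBE0-D3(BJ)/def2-SVP, 14.8 kcal/mol at ωB97X-D/6-311+G(d,p) and 13.1 kcal/mol at ωB97M-V/def2-TZVP. The blind forecast of 15.0 kcal/mol for the barrier in free energy (harmonic, 1 atm) above the minimum at the reactant end of the path at ωB97M-V/def2-TZVP//B3LYP-D3(BJ)/def2-SVP in the gas phase lies 1.9 kcal/mol over the calculated value and counts as a hit.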